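Follow the reaction `[CH:9]#[N+:2][O-:1].CC[CH:5]=[S:6]>>CC[C@@H:5]1[O:1][N:2]=[CH:9][S:6]1` from the reactant end of its path to the product end, and say where its transition state lies and how high its barrier is.

The ring of atoms in which the bonds change has five members at the transition state: O1, N2 and C9 come from `[CH:9]#[N+:2][O-:1]`, S6 and C5 from `CC[CH:5]=[S:6]`. The step drawn here, read from left to right, is a 1,3-dipolar cycloaddition of a nitrile oxide to a thiocarbonyl group. In `[CH:9]#[N+:2][O-:1]`, C9 carries one hydrogen and is drawn with a triple bond to N2, N2 bears the positive formal charge, and O1 bears the negative one. In `CC[CH:5]=[S:6]`, C5 carries one hydrogen and an ethyl group and is drawn with a double bond to S6. Two bonds form: C9-S6 closes the ring on one side and O1-C5 closes it on the other. S6-C5 drops to a single bond. C9-N2 is drawn as a triple bond in the reactant and as a double bond in the product, `CC[C@@H:5]1[O:1][N:2]=[CH:9][S:6]1`. N2-O1 is drawn as a single bond on both sides. In the drawn product, C5 is bonded to both S6 and O1, while C9 is bonded to S6 and N2, and the ethyl group stays on C5.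

From here on, energies are given in electronic energy at B3LYP-D3(BJ)/def2-SVP in the gas phase, unless something else is named, and a barrier is counted from the complex of the two partners, and bond orders are Wiberg bond orders in the IAO basis. The atoms to look at are C9 and S6 on one side of the ring and O1 and C5 on the other. How far apart do they stand at the start of the stretch in which the bonds change? In the calculation, at 1% of the stretch of the path in which the bonds change the electronic energy at B3LYP-D3(BJ)/def2-SVP in the gas phase is 3.0 kcal/mol above the complex of the two partners, with C9-S6 at 2.84 Å (bond order 0.06), O1-C5 at 2.65 Å (0.06).

Where does the transition state lie? The transition state lies at 31% of the stretch of the path in which the bonds change. How far have the bond changes come at the transition state? Judged by how far the bond changes have come at the transition state, 23% on average (under 40% early, over 60% late), the transition state is early; the per cent of the stretch says where it lies on the way, which is another measure. How high is the barrier to reach it? The step has a barrier of 6.5 kcal/mol in electronic energy above the complex of the two partners at B3LYP-D3(BJ)/def2-SVP in the gas phase. Beside it stands a barrier of 8.7 kcal/mol in electronic energy above the complex of the two partners at ωB97M-V/def2-TZVP//B3LYP-D3(BJ)/def2-SVP in the gas phase. The path runs in one stage.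

Now look again at C9 and S6, and at O1 and C5. Then, at 73% of the stretch of the path in which the bonds change the electronic energy at B3LYP-D3(BJ)/def2-SVP in the gas phase is 12.6 kcal/mol below the complex of the two partners, with C9-S6 at 1.97 Å (bond order 0.85), O1-C5 at 1.93 Å (0.63). At 73% of that stretch the path is not yet at its end: the energy there lies 24.6 kcal/mol above the minimum at the product end of the path. The step comes with a reaction energy in electronic energy between the minima at the two ends of the path at B3LYP-D3(BJ)/def2-SVP in the gas phase that comes to -37.2 kcal/mol. With the geometries unchanged, a better level, ωB97M-V/def2-TZVP, gives this step a reaction energy of -45.5 kcal/mol.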